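In `C[S@@:6](=[O:4])[S:3][CH2:1]c1ncco1>>C[S:6][OH:4].c1coc([CH:1]=[S:3])n1`, the carbon C1 carries an oxazole ring, bonded through the ring carbon that lies between nitrogen and oxygen, along with H1, a second hydrogen and the sulfur S3. As drawn, from left to right, this step is a syn elimination of a thiosulfinate over five centres, giving a thiocarbonyl compound and a sulfenic acid. The left side is the single molecule `C[S@@:6](=[O:4])[S:3][CH2:1]c1ncco1`, in which S3 is bonded to S6, and S6 carries a methyl group, a double bond to O4 and a configuration specified in the drawing. The right side holds two molecules. The sulfenic acid `C[S:6][OH:4]` has S6 bonded to the methyl carbon and to O4, and O4 bonded to the former H1; S6 is no stereocentre there. The thiocarbonyl compound `[S:3]=[CH:1]c1ncco1` is a thioaldehyde, with C1 bearing the oxazole ring, one hydrogen and a double bond to S3. New on the product side is H1-O4, as H1 passes from C1 to O4. Gone are H1-C1 and S3-S6, and the loss of S3-S6 is what parts the one molecule into two. C1-S3 rises to a double bond, and S6-O4 drops to a single bond. The new double bond at C1 stands directly on the oxazole ring. Electronic energies in the gas phase are used throughout; by reaction energy is meant the difference between the separate, relaxed molecules of the two sides; one set of geometries, optimised at B3LYP-D3(BJ)/def2-SVP, serves both levels. For this step the calculation gives a reaction energy of 16.2 kcal/mol at B3LYP-D3(BJ)/def2-SVP and of 21.9 kcal/mol at ωB97M-V/def2-TZVP; that is a shift of +5.7 kcal/mol. Among the 83 steps counted for this class, the shift has its median at +4.9 kcal/mol; +2.8 kcal/mol to +6.3 kcal/mol holds eight of ten; this step, one of those counted, lies inside that span. On a further step of the class, add 4.9 kcal/mol to its reaction energy at B3LYP-D3(BJ)/def2-SVP to estimate the one at ωB97M-V/def2-TZVP; the margin is 2.1 kcal/mol, that span's farthest reach from its median; it is the shift's spread that the margin measures: how near either level comes to the true value is another matter. This step by the rule: 16.2 kcal/mol plus 4.9 kcal/mol comes to 21.1 kcal/mol; the value computed at ωB97M-V/def2-TZVP is 21.9 kcal/mol; 0.8 kcal/mol apart, inside the margin.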